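When this four-membered ring opens, which alkene can come out, and how high is the barrier on each path?

Start with what you can read off the drawing. The ring of `CO[C@H:4]1[CH:5]=[C:8](Cc2ccccc2)[C:3]1=O` holds four carbon atoms. C3 is the carbonyl carbon. C4, its neighbour in the ring, carries a methoxy group and a hydrogen. C5 carries a hydrogen and is joined by the ring double bond to C8. C8 carries the benzyl group and is bonded to C3, which completes the ring.

Now the bonds. The C3-C4 bond breaks. C3-C8 rises to a double bond, and this gives a ketene at C3. C5-C4 rises to a double bond, and C8-C5 drops to a single bond. Both paths change these same bonds. What separates them is the geometry around the C5-C4 double bond in the product. The E-alkene path leads from `CO[C@H]1C=C(Cc2ccccc2)C1=O` to `CO/C=C/C(=C=O)Cc1ccccc1`. The Z-alkene path leads from `CO[C@@H]1C=C(Cc2ccccc2)C1=O`, the mirror image of that reactant, to `CO/C=C\C(=C=O)Cc1ccccc1`. The hand drawn is arbitrary, and either enantiomer can take either path.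

From the structures alone, the forecaster reasoned that the two paths would differ only in the way C4 turns. The forecaster reasoned that an outward turn of the methoxy group would give the E-alkene and an inward turn the Z-alkene. It reasoned that an inward turn would push the oxygen lone pair into the developing pi system and toward the ketene. The forecaster expected that an outward turn would keep that lone pair away from the cleaving bond. The inward turn should also bring the methoxy group up against the ketene carbon and C8. The forecaster argued that these effects should reinforce each other. The forecaster expected that the E-alkene path would have the lower barrier, and it expected that gap to be the kind a strong donor on the rotating carbon would open.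

Barriers are counted from the reactant at its lowest located minimum; unless something else is named they are given in electronic energy, in the gas phase, at ωB97M-V/def2-TZVP//B3LYP-D3(BJ)/def2-SVP. On the two barriers themselves, the blind forecast that the E-alkene path would have the lower barrier holds: the barrier in electronic energy above the reactant at its lowest located minimum at ωB97M-V/def2-TZVP//B3LYP-D3(BJ)/def2-SVP in the gas phase on the E-alkene path, 27.3 kcal/mol, is lower than that on the Z-alkene path, 37.9 kcal/mol. The blind forecast of 8.0 kcal/mol for the gap by which the E-alkene path would lie below the other, both barriers taken in electronic energy above the reactant at its lowest located minimum at ωB97M-V/def2-TZVP//B3LYP-D3(BJ)/def2-SVP in the gas phase, came out 2.6 kcal/mol too small. Setting the two paths against each other, the barrier in electronic energy above the reactant at its lowest located minimum at ωB97M-V/def2-TZVP//B3LYP-D3(BJ)/def2-SVP in the gas phase of the E-alkene path lies 10.6 kcal/mol below that of the Z-alkene path, and the E-alkene path is favoured over the Z-alkene path, of the paths computed.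

How far has the ring opening come at each saddle point? Bond orders are Wiberg bond orders in the IAO basis, at B3LYP-D3(BJ)/def2-SVP, and the transition state is central in both paths. The breaking bond is the one to compare next. C3-C4 at the E-alkene transition state, 2.09 Å, is shorter than that bond at the Z-alkene transition state, 2.14 Å.

Then come the products, each measured against its reactant. The reaction energy in electronic energy between the separate, relaxed molecules of the two sides at ωB97M-V/def2-TZVP//B3LYP-D3(BJ)/def2-SVP in the gas phase on the Z-alkene path, -1.6 kcal/mol, and that on the E-alkene path, -1.3 kcal/mol, are about the same.

One more comparison sets the two barriers side by side. The barrier in electronic energy above the reactant at its lowest located minimum at B3LYP-D3(BJ)/def2-SVP in the gas phase on the Z-alkene path, 32.6 kcal/mol, is higher than that on the E-alkene path, 23.2 kcal/mol.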